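We start with what the forecaster had on the board: the structures, the bonds that change, the level and the medium. It had no number of the calculation. So let us draw what it saw, `COC(=O)[CH:7]=[N+:4]=[N-:1].CC[C:6]#[CH:3]>>CC[C:6]1=[CH:3][N:1]=[N:4][C@H:7]1C(=O)OC`, and read it slowly.

The step drawn here, read from left to right, is a 1,3-dipolar cycloaddition of a diazo compound to an alkyne.

Partner A is `COC(=O)[CH:7]=[N+:4]=[N-:1]`, which bears N1, N4 and C7, and partner B is `[CH:3]#[C:6]CC`, which bears C3 and C6. In partner A, C7 bears the ester group and one hydrogen, and N4 links C7 to the terminal nitrogen N1. In partner B, C3 is the alkyne end that bears hydrogen, and C6 bears the ethyl group. Two bonds form, C7-C6 and N1-C3, so a five-membered ring closes.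

Now we follow the forecaster from those drawings. The forecaster reasoned that the ester on C7 would withdraw electron density from the dipole. It expected both orbital pairings between the partners to be moderate, and that would keep the barrier from being low. It thought that joining the ester-bearing carbon to the ethyl-bearing carbon would bring the two substituents close, and that should push the barrier up a little. The forecaster reasoned that the nucleophilic carbon C7 should reach the alkyne first, so it expected C7-C6 to be the more advanced bond. The ethyl group on C6 should slow that bond somewhat. It expected N1-C3, forming at the terminal carbon, to trail at a longer distance. The forecaster pictured the alkyne as slightly bent and expected a transition state central along the path.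

Let us go to the saddle point itself. The calculation finds a single imaginary frequency of 481i cm-1. The path runs in one stage.

We take the carbon-carbon contact. The optimised structure has C7-C6 measuring 2.27 Å at the transition state. The forecast of 2.25 Å for C7-C6 came out 0.02 Å too short, which counts as a hit.

Then the contact at the nitrogen end, where the saddle point shows N1-C3 measuring 2.20 Å. The forecast of 2.45 Å for N1-C3 came out 0.25 Å too long.

For comparison, the closed ring has C7-C6 measuring 1.51 Å at the product end of the path and N1-C3 measuring 1.42 Å.

A word on terms before we go on: by bond order is meant the Wiberg bond order in the IAO basis, by charge the IAO charge, at B3LYP-D3(BJ)/def2-SVP. On the board we now write the new contacts in those terms. The bond order of C7-C6 at the transition state, 0.30, and that of N1-C3, 0.32, are about the same. Inside the partners, the computed structure carries a C7-N4 bond order of 1.24 at the transition state, a C6-C3 bond order of 2.52 and an N4-N1 bond order of 2.30.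

How far has each new bond come? C7-C6 has covered 30% of the way to its product bond order, and N1-C3 has covered 28% of the way to its product bond order. The two forming bonds have made 29% of their change in bond order on average. The blind forecast that the transition state would be central does not hold: the saddle point is early.

That leaves the energies, and we fix the convention: unless something else is named, an energy here is an electronic energy at ωB97M-V/def2-TZVP on geometries from B3LYP-D3(BJ)/def2-SVP in the gas phase and a barrier is counted from the complex of the two partners. From one end of the path to the other, the calculation gives a -42.5 kcal/mol reaction energy at ωB97M-V/def2-TZVP//B3LYP-D3(BJ)/def2-SVP in the gas phase, in electronic energy, between the minima at the two ends of the path.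

What does it cost to bring the partners into their saddle-point shapes? The electronic distortion energy of partner B at B3LYP-D3(BJ)/def2-SVP in the gas phase, 10.7 kcal/mol, is smaller than that of partner A, 22.0 kcal/mol. Against that stands an electronic interaction energy of -16.8 kcal/mol between the two distorted partners at the transition state at B3LYP-D3(BJ)/def2-SVP in the gas phase. The 22.0 kcal/mol of electronic energy to distort partner A, the 10.7 kcal/mol of electronic energy to distort partner B and the electronic interaction energy of -16.8 kcal/mol between them add up to the barrier of 15.9 kcal/mol in electronic energy above the separated molecules at B3LYP-D3(BJ)/def2-SVP in the gas phase.

Now the figure we have been working toward. The climb for this step comes out as a barrier of 25.4 kcal/mol at ωB97M-V/def2-TZVP//B3LYP-D3(BJ)/def2-SVP in the gas phase, in electronic energy, above the complex of the two partners. The blind forecast of 23.0 kcal/mol for the barrier in electronic energy above the complex of the two partners at ωB97M-V/def2-TZVP//B3LYP-D3(BJ)/def2-SVP in the gas phase came out 2.4 kcal/mol too low.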